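`C[C:2](=[O:1])[C-:8](C)[N+:9]#[C:3]c1c(F)c(F)c(F)c(F)c1F`

Note to self, on a barrier that can be quoted in several versions. Start with what is drawn. C2 is a carbonyl carbon: it holds O1 by a double bond and carries a methyl group. Next to it stands C8, with a second methyl group and a formal negative charge. C8 is bonded to N9, which has a formal positive charge, and N9 is joined by a triple bond to C3. C3 carries the pentafluorophenyl ring. So the open chain runs O1, C2, C8, N9, C3, with its two ends still unbonded.

The reaction as drawn: `C[C:2](=[O:1])[C-:8](C)[N+:9]#[C:3]c1c(F)c(F)c(F)c(F)c1F>>C[c:2]1[o:1][c:3](-c2c(F)c(F)c(F)c(F)c2F)[n:9][c:8]1C`

The step drawn here, read from left to right, is a ring closure of a C-acyl nitrile ylide to an oxazole.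

C3-O1 forms, and that closes the chain. The product is a five-membered ring holding oxygen and nitrogen, with no formal charges left. As drawn, C3-N9 is a triple bond on the left and a ring bond on the right, and C2-O1 is a double bond on the left and a ring bond on the right. C8-C2 gains double-bond character.

How high is the saddle point of this step? From which point is that height counted? And how far does the number move at another level of theory?

Convention for these notes, before any energy: unless something else is named, an energy here is an electronic energy at ωB97M-V/def2-TZVP on geometries from B3LYP-D3(BJ)/def2-SVP in the gas phase and a barrier is counted from the reactant at its lowest located minimum. In the calculation, the step has a barrier of 3.0 kcal/mol in electronic energy above the reactant at its lowest located minimum at ωB97M-V/def2-TZVP//B3LYP-D3(BJ)/def2-SVP in the gas phase.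

The zero comes next. The path has a starting point of its own, the minimum at its reactant end. Counted from there, the same saddle point has a barrier of 1.2 kcal/mol in electronic energy above the minimum at the reactant end of the path at ωB97M-V/def2-TZVP//B3LYP-D3(BJ)/def2-SVP in the gas phase.

Now the level of theory, the other thing that moves the quoted number. Keeping the structures of the saddle point and of the minima on both sides as B3LYP-D3(BJ)/def2-SVP gave them, the barrier in electronic energy above the reactant at its lowest located minimum in the gas phase is 4.4 kcal/mol at B3LYP-D3(BJ)/def2-SVP, 3.9 kcal/mol at B3LYP-D3(BJ)/6-31G(d), 3.8 kcal/mol at ωB97X-D/6-311+G(d,p), 4.1 kcal/mol at ωB97X-D/def2-TZVP and 3.0 kcal/mol at ωB97M-V/def2-TZVP.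

Each of these can be held against the level that produced the geometries. To begin, in electronic energy in the gas phase, the change from B3LYP-D3(BJ)/def2-SVP to B3LYP-D3(BJ)/6-31G(d)//B3LYP-D3(BJ)/def2-SVP moves the barrier, counted from the reactant at its lowest located minimum, by 0.5 kcal/mol: the two values count as about the same. Next, in electronic energy in the gas phase, the change from B3LYP-D3(BJ)/def2-SVP to ωB97X-D/6-311+G(d,p)//B3LYP-D3(BJ)/def2-SVP moves the barrier, counted from the reactant at its lowest located minimum, by 0.6 kcal/mol: the two values count as about the same. And in electronic energy in the gas phase, the change from B3LYP-D3(BJ)/def2-SVP to ωB97X-D/def2-TZVP//B3LYP-D3(BJ)/def2-SVP moves the barrier, counted from the reactant at its lowest located minimum, by 0.3 kcal/mol: the two values count as about the same.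

That leaves where the step leads. The step has a -41.6 kcal/mol reaction energy in electronic energy between the minima at the two ends of the path at B3LYP-D3(BJ)/def2-SVP in the gas phase. It also has a -49.7 kcal/mol reaction energy in electronic energy between the minima at the two ends of the path at ωB97M-V/def2-TZVP//B3LYP-D3(BJ)/def2-SVP in the gas phase.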